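Question: for the ring-forming addition of `C=COCC` to `C=C(Cl)C=O`, how does the computed barrier depend on the level at which the energy is evaluated?

Answer. Start with the drawn structures, `Cl[C:2](=[CH2:8])[CH:9]=[O:7].CCO[CH:5]=[CH2:6]>>CCO[C@H:5]1[CH2:8][C:2](Cl)=[CH:9][O:7][CH2:6]1`. In `Cl[C:2](=[CH2:8])[CH:9]=[O:7]` the carbon C2 bears the chlorine atom, is doubly bonded to the methylene carbon C8 and is singly bonded to the aldehyde carbon C9, whose oxygen is O7. In `CCO[CH:5]=[CH2:6]` the ethoxy group sits on C5, and C6 is an unsubstituted methylene end. The product `CCO[C@H:5]1[CH2:8][C:2](Cl)=[CH:9][O:7][CH2:6]1` contains a six-membered ring. To reach it, C8-C5 forms and O7-C6 forms. Within the chlorinated partner, C8-C2 drops to a single bond, C9-O7 drops to a single bond, and C2-C9 rises to a double bond. In the vinyl ether, C5-C6 drops to a single bond. At the saddle point the reacting atoms form a ring of six atoms, and its shape is exo.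

Two things are open. How high is the barrier at the level of the geometry? What does each other level, applied as a single point to the same optimised structures, do to that number?

The convention comes next: barriers are counted from the separated molecules; unless something else is named they are given in electronic energy, in the gas phase, at B3LYP-D3(BJ)/def2-SVP.

The shifts are taken level by level, beginning with the three hybrid levels of small basis set. In electronic energy in the gas phase, the change from B3LYP-D3(BJ)/def2-SVP to M06-2X/6-31G(d)//B3LYP-D3(BJ)/def2-SVP raises the barrier, counted from the separated molecules, by 1.9 kcal/mol. For the next level, in electronic energy in the gas phase, the change from B3LYP-D3(BJ)/def2-SVP to PBE0-D3(BJ)/def2-SVP//B3LYP-D3(BJ)/def2-SVP lowers the barrier, counted from the separated molecules, by 1.9 kcal/mol. Then come the two range-separated levels. In electronic energy in the gas phase, the change from B3LYP-D3(BJ)/def2-SVP to ωB97X-D/6-311+G(d,p)//B3LYP-D3(BJ)/def2-SVP raises the barrier, counted from the separated molecules, by 6.2 kcal/mol. Finally, in electronic energy in the gas phase, the change from B3LYP-D3(BJ)/def2-SVP to ωB97M-V/def2-TZVP//B3LYP-D3(BJ)/def2-SVP raises the barrier, counted from the separated molecules, by 7.3 kcal/mol.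

Now the reaction energies, in the same order. The geometry's own level yields a reaction energy in electronic energy between the separate, relaxed molecules of the two sides at B3LYP-D3(BJ)/def2-SVP in the gas phase that comes to -27.6 kcal/mol. The single points then provide a reaction energy in electronic energy between the separate, relaxed molecules of the two sides at M06-2X/6-31G(d)//B3LYP-D3(BJ)/def2-SVP in the gas phase that comes to -34.0 kcal/mol and a reaction energy in electronic energy between the separate, relaxed molecules of the two sides at PBE0-D3(BJ)/def2-SVP//B3LYP-D3(BJ)/def2-SVP in the gas phase that comes to -36.1 kcal/mol. For the remaining two levels the calculation finds a reaction energy in electronic energy between the separate, relaxed molecules of the two sides at ωB97X-D/6-311+G(d,p)//B3LYP-D3(BJ)/def2-SVP in the gas phase that comes to -27.5 kcal/mol and a reaction energy in electronic energy between the separate, relaxed molecules of the two sides at ωB97M-V/def2-TZVP//B3LYP-D3(BJ)/def2-SVP in the gas phase that comes to -27.7 kcal/mol.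

What remains is the barriers themselves, set side by side: with the saddle point and the minima on both sides kept as optimised at B3LYP-D3(BJ)/def2-SVP, the barrier in electronic energy above the separated molecules in the gas phase comes to 24.8 kcal/mol at B3LYP-D3(BJ)/def2-SVP, 26.7 kcal/mol at M06-2X/6-31G(d), 23.0 kcal/mol at PBE0-D3(BJ)/def2-SVP, 32.1 kcal/mol at ωB97M-V/def2-TZVP and 31.0 kcal/mol at ωB97X-D/6-311+G(d,p).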